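One group is swapped and everything else stays put: the methoxycarbonyloxy group of `C#CC(C)(C)OC(=O)OC` becomes the trifluoromethoxy group of `C#CC(C)(C)OC(F)(F)F`. Both molecules are terminal alkynes with a tertiary carbon beside the triple bond. That carbon carries two methyl groups and, through an oxygen, the varied group. Each alkyne meets the same carbene, `Cl[C]Cl`. Drawn with labels, the methoxycarbonyloxy member runs `[Cl:8][C:5][Cl:9].COC(=O)OC(C)(C)[C:7]#[CH:4]>>COC(=O)OC(C)(C)[C:7]1=[CH:4][C:5]1([Cl:8])[Cl:9]`, and the trifluoromethoxy member runs `[Cl:8][C:5][Cl:9].CC(C)(OC(F)(F)F)[C:7]#[CH:4]>>CC(C)(OC(F)(F)F)[C:7]1=[CH:4][C:5]1([Cl:8])[Cl:9]`.

Reading the labels, the carbene carbon is C5, the terminal alkyne carbon is C4 and the inner alkyne carbon is C7. C5-C4 forms and C5-C7 forms. The product carries a three-membered ring with a double bond in it and two chlorines on its saturated carbon. The varied group sits on no atom that gains a bond. It stands on the carbon next to C7, and the oxygen that ties it there is part of the swap.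

For anyone planning this reaction, some questions are open. Does a swap at that position reach the barrier at all? If it does, which member has the lower one, and by how much? Does it touch the way the two new bonds form, or the energy released at the end?

Energies are given in electronic energy at ωB97M-V/def2-TZVP//B3LYP-D3(BJ)/def2-SVP in the gas phase and a barrier is counted from the separated molecules, unless something else is named. The methoxycarbonyloxy member has a barrier of 3.0 kcal/mol in electronic energy above the separated molecules at ωB97M-V/def2-TZVP//B3LYP-D3(BJ)/def2-SVP in the gas phase for the methoxycarbonyloxy member. The trifluoromethoxy member has a barrier of 4.0 kcal/mol in electronic energy above the separated molecules at ωB97M-V/def2-TZVP//B3LYP-D3(BJ)/def2-SVP in the gas phase for the trifluoromethoxy member. Set directly against each other, the barrier in electronic energy above the separated molecules at ωB97M-V/def2-TZVP//B3LYP-D3(BJ)/def2-SVP in the gas phase of the trifluoromethoxy member lies 1.1 kcal/mol above that of the methoxycarbonyloxy member.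

Now the two transition states. The changed group stands next to C7, and the bond to look at is C5-C7. Then comes C5-C4, at the terminal carbon that carries the hydrogen. How far has each new bond come in each member, and what charge sits on C5, C4 and C7? The bond orders are of Wiberg's kind, in the IAO basis and the charges are IAO charges, at B3LYP-D3(BJ)/def2-SVP. The transition state is early in both members. Bond by bond and atom by atom, the two members are about the same in the share of its change in bond order that C5-C4 has made, the share of its change in bond order that C5-C7 has made, the charge on C5, the charge on C4 and the charge on C7, all at the transition state.

Where the step ends, with the ring closed, the reaction energy in electronic energy between the separate, relaxed molecules of the two sides at ωB97M-V/def2-TZVP//B3LYP-D3(BJ)/def2-SVP in the gas phase for the methoxycarbonyloxy member, -69.2 kcal/mol, and that for the trifluoromethoxy member, -69.1 kcal/mol, are about the same. Finally, a look back at the barriers with the method that built the structures: the barrier in electronic energy above the separated molecules at B3LYP-D3(BJ)/def2-SVP in the gas phase for the methoxycarbonyloxy member, -1.9 kcal/mol, and that for the trifluoromethoxy member, -1.2 kcal/mol, are about the same.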